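A: Which bonds change in this transfer of the allyl group, and between which atoms?

B: Start with what sits around the reacting atoms in `CC(C)[N+:6]([B-:8](F)(F)[CH2:2][CH:4]=[CH2:7])=[CH2:5]>>CC(C)[N:6]([B:8](F)F)[CH2:5][CH2:7][CH:4]=[CH2:2]`. Boron B8 carries two fluorines and the allyl carbon C2, and it is also bonded to N6. N6 bears an isopropyl group and a double bond to C5, a methylene end with two hydrogens. C7 is the terminal methylene of the allyl group, double-bonded to C4, and C4 is joined to C2.

The step drawn here, read from left to right, is a transfer of the allyl group from boron to the imine carbon within the adduct of an allylborane with an imine, over a ring of six, giving an aminoborane.

The molecule on the left is that adduct, with a formal negative charge on B8 and a formal positive charge on N6. The molecule on the right is the aminoborane, uncharged as drawn, with B8 bonded to two fluorines and N6, and N6 bonded to B8, C5 and the isopropyl group. The new bond is C7-C5, and C2-B8 breaks. C4-C2 rises to a double bond. C7-C4 drops to a single bond, and N6-C5 drops to a single bond. The chain on N6 in the product ends in the terminal methylene C2. At the saddle point, the ring of the reacting atoms is a chair.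

One level serves throughout, B3LYP-D3(BJ)/def2-SVP, and the energies are electronic; a barrier is counted from the reactant at its lowest located minimum; no structure was relaxed in a solvent model: each such model acts on the gas-phase geometries as they are. For this step the calculation gives a barrier of 7.1 kcal/mol in the gas phase and of 9.1 kcal/mol in a conductor-like polarizable continuum model of acetonitrile: the change of medium shifts the barrier by +2.0 kcal/mol. Taking the 81 counted steps of the class together, a median shift of +2.1 kcal/mol is found, and a span of +0.9 kcal/mol to +3.2 kcal/mol for eight of ten; this step is one of the counted; it lies within that span. Where a further step of this class comes in, the estimate of the barrier in the conductor-like model of acetonitrile is the value in the gas phase plus 2.1 kcal/mol; that estimate has a margin of 1.2 kcal/mol, the span's greatest distance from the median; such a margin leaves the continuum model's own error aside; at 1.2 kcal/mol the margin is over half of the median's 2.1 kcal/mol: the rule says which way the barrier shifts rather than how far. For the step at hand, 7.1 kcal/mol plus 2.1 kcal/mol gives 9.2 kcal/mol; computed in the conductor-like model of acetonitrile, the barrier is 9.1 kcal/mol, a distance of 0.1 kcal/mol, inside the margin; the barrier in the gas phase, left as it is, lies 2.0 kcal/mol from the value computed in the conductor-like model of acetonitrile.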